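`C[C@H:4]1[CH:6]=[C:2](c2ccccc2)[CH2:1][N:3]=[N:9]1`

A methyl group sits on C4 and a phenyl group sits on C2. C4 also carries one hydrogen and is bonded to N9 and to C6. C6 carries one hydrogen and is joined to C2 by a double bond. C2 is bonded to the methylene carbon C1 by a single bond. C1 is bonded to N3, and N3 is joined to N9 by a double bond. The drawn molecule is thus a six-membered ring with one carbon-carbon double bond and one nitrogen-nitrogen double bond. The methyl group stands directly on a carbon that is bonded to nitrogen, while the phenyl group stands one atom away from the other such carbon.

What does the step do to this ring? As drawn, it runs `C[C@H:4]1[CH:6]=[C:2](c2ccccc2)[CH2:1][N:3]=[N:9]1>>C/[CH:4]=[CH:6]/[C:2](c1ccccc1)=[CH2:1].[N:3]#[N:9]`. As drawn, from left to right, this step is a retro-Diels-Alder loss of dinitrogen from a 3,6-dihydropyridazine to a diene.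

Which bonds change? Two bonds break: C4-N9 and C1-N3. C4-C6 rises to a double bond and C2-C1 rises to a double bond, while C6-C2 drops to a single bond. N3-N9 goes from a double bond to a triple bond and leaves as dinitrogen. On the right of the arrow, C4 keeps its methyl group and C2 keeps its phenyl group, and C1 is the methylene end of the diene. Each change can be followed through lengths and bond orders, and by bond order is meant the Wiberg bond order in the IAO basis.

What might one expect from the structures alone? The forecaster reasoned that the two carbon-nitrogen bonds would break in one stage with no intermediate. The forecaster thought that the new triple bond and the conjugation of the new diene with the phenyl group would drive the step. It reasoned that the stability of dinitrogen would make the loss thermally easy. The forecaster argued that the two breaking bonds would behave differently. Loosening C4-N9 should put developing allylic character on a secondary carbon better able to carry it. The phenyl group was expected to extend that allyl system through C6. Loosening C1-N3 should put the same character on a primary methylene carbon. The phenyl group would then stand at the central position of the allyl system and help little. The forecaster concluded that C4-N9 would stretch ahead of C1-N3. The forecaster reasoned that a strongly exothermic reaction would have an early transition state. The forecaster judged that this transition state should lie closer to the reactant than to the separated diene and dinitrogen. The forecaster thought these arguments good enough for a figure on the barrier.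

How high is the barrier? For the energies from here on, the level is B3LYP-D3(BJ)/def2-SVP in the gas phase and the energies are given in electronic energy, unless something else is named; a barrier is counted from the minimum at the reactant end of the path. The calculation finds a 9.1 kcal/mol barrier in electronic energy above the minimum at the reactant end of the path at B3LYP-D3(BJ)/def2-SVP in the gas phase. Beside it stands a 12.5 kcal/mol barrier in electronic energy above the minimum at the reactant end of the path at ωB97M-V/def2-TZVP//B3LYP-D3(BJ)/def2-SVP in the gas phase. The blind forecast of 26.0 kcal/mol for the barrier in electronic energy above the minimum at the reactant end of the path at B3LYP-D3(BJ)/def2-SVP in the gas phase lies 16.9 kcal/mol over the calculated value.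

Where on the path does the transition state stand? The transition state lies at 28% of the stretch of the path in which the bonds change. On its position, the blind forecast that the transition state would be early holds: judged by how far the bond changes have come, the transition state is early.

At which points do the two breaking bonds reach the middle of their change? C4-N9 reaches half of its change at 32% of the stretch of the path in which the bonds change, and C1-N3 reaches half of its change at 38% of that stretch. In the matter of sequence, the blind forecast that C4-N9 would change before C1-N3 along the path has these numbers leaning its way: they put C4-N9 ahead, though the lead is not wide enough on every measure for a firm call.

How many stages does the path have? The forecast that the path would run in one stage holds: along the path the bonds change in one stage.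

What do the two breaking bonds look like beyond the transition state? 52% into the stretch of the path in which the bonds change, the electronic energy at B3LYP-D3(BJ)/def2-SVP in the gas phase stands at 0.5 kcal/mol above the minimum at the reactant end of the path; C4-N9 is 2.12 Å long (bond order 0.23), C1-N3 is 2.03 Å long (0.29).

The same two bonds deserve one more look near the close of the stretch. 99% into that stretch the energy stands at -21.5 kcal/mol; C4-N9 is 2.51 Å long (bond order 0.05), C1-N3 is 2.54 Å long (0.05). At 99% of that stretch the path is not yet at its end: the energy there lies 9.5 kcal/mol above the minimum at the product end of the path. The whole step has a -31.0 kcal/mol reaction energy in electronic energy between the minima at the two ends of the path at B3LYP-D3(BJ)/def2-SVP in the gas phase.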